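`[Au+:5]<-1(<-[P:3](C2CCCCC2)(C2CCCCC2)c2c(cccc2)-c2c(cccc2OC)OC)<-[C:4](#[C:2]1C)c1cc(ccc1[NH2:1])NNc1cc([nH]c(=O)[nH]1)=O`

Several parts of this complex stay in place on both sides of the step: the bond from P3 to Au5, the methyl group on C2, the benzene ring on C4, and the hydrazine bridge from that benzene ring to a pyrimidinedione ring. `[Au+:5]<-1(<-[P:3](C2CCCCC2)(C2CCCCC2)c2c(cccc2)-c2c(cccc2OC)OC)<-[C:4](#[C:2]1C)c1cc(ccc1[NH2:1])NNc1cc([nH]c(=O)[nH]1)=O>>[Au:5]([C:4]1c2cc(NNc3cc([nH]c([nH]3)=O)=O)ccc2[NH2+:1][C:2]=1C)<-[P:3](C1CCCCC1)(C1CCCCC1)c1c(-c2c(OC)cccc2OC)cccc1`

The step is the closure of a five-membered ring by a neighbouring heteroatom on a gold-bound alkyne. An arrow marks a ligand atom that lends electrons to the metal, and neighbouring carbons with arrows are held side-on as one unit. At the start, C4 and C2 make up the alkyne held by Au5, and the amino nitrogen N1 sits on the ring carbon next to the carbon bearing C4. A neural network potential named OrbMol v2 produced both energies and geometries. The ligands of Au5 at the start include a dimethoxybiphenylyl dicyclohexylphosphine. By the drawing, C2-N1 forms, and Au5-C2 breaks. On the far side of the step, N1 and C2 complete a ring with C4 and a pair of benzene carbons, giving an indole skeleton in which N1 still carries its hydrogens, and Au5 stays bonded to C4 and P3. The complex is a singly charged cation, taken without a counterion.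

The drawing leaves the path itself open. How far has N1 come towards C2 at the top, how much of its hold on C2 has Au5 given up by then, and how steep is the climb? Which side of the step lies lower?

The metal comes into view through its contacts with the alkyne carbons. Au5-C2 is 2.29 Å at the outset, 2.79 Å at the top and 3.11 Å at the finish. Au5-C4 is 2.30 Å at the outset, 2.11 Å at the top and 2.06 Å at the finish. The incoming nitrogen and the carbon framework complete the picture. C2-N1 is 2.27 Å at the top and 1.53 Å at the finish. C4-C2 is 1.22 Å at the outset, 1.26 Å at the top and 1.33 Å at the finish. At the outset the angle Au5-C4-C2 is 74°, at the top 109°, at the finish 131°. The angle P3-Au5-C4 is 173° both at the top and at the finish.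

OrbMol v2 was fitted to ωB97M-V/def2-TZVPD, and a small network trained at that level on like steps corrected the electronic energies. The electronic energies hold no zero-point energy. The zero is the starting minimum, in gas-phase electronic energy. The step passes over a barrier that comes to 14.3 kcal/mol. The path started from a single initial conformer. The step ends 3.4 kcal/mol below its start, leaving a barrier that comes to 17.7 kcal/mol for the way back.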